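`O=C(Nc1ccccc1F)OCC[C@@H]1COC(=O)[C:5]1=[CH2:2].C1CC[CH:8]CC1`

How close do C2 and C8 stand at the transition state of the step `O=C(Nc1ccccc1F)OCC[C@@H]1COC(=O)[C:5]1=[CH2:2].C1CC[CH:8]CC1>>O=C(Nc1ccccc1F)OCC[C@@H]1COC(=O)[C:5]1[CH2:2][CH:8]1CCCCC1`? The change drawn is an attack of a carbon radical on the unsubstituted end of an alkene that bears a carbonyl group. The substrate carries a five-membered ring that contains an ester group, and a side chain on that ring links a carbamate to a fluorinated benzene ring. Which groups sit on the reacting atoms? The methylene carbon C2 bears two hydrogens and is doubly bonded to the ring carbon C5, and C5 also bears the carbonyl carbon of the ester group. C8 is the radical carbon of the cyclohexyl radical, a ring carbon with one hydrogen. One bond forms, C2-C8, and C2-C5 drops to a single bond. In the product the unpaired electron is drawn on C5, beside the carbonyl group, and C2 is a methylene group between C5 and the cyclohexane ring. How much has C2-C5 stretched at the saddle point, and how far apart are C2 and C8 there? For the alkene bond, the computation shows C2-C5 of length 1.32 Å at the reactant end. The optimised structure has C2-C8 measuring 2.39 Å in the transition structure and a C2-C5 distance of 1.34 Å in the transition state. For comparison, the computation shows a C2-C8 length of 1.54 Å at the path's product end and a C2-C5 distance of 1.48 Å at the end of the path. For the energies, the scale is gas-phase free energy (Grimme's treatment of low modes, at 298 K and 1 atm), from the partners' complex. Both geometries and energies were taken from the neural network potential OrbMol v2. How high is the climb? The calculation puts the step at a 4.1 kcal/mol barrier. And where does the step end? It closes with a reaction energy that comes to -27.3 kcal/mol from the first minimum to the last. One arrangement and conformer of the partners was followed, and a lower one is not ruled out. The potential imitates ωB97M-V with def2-TZVPD.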